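`CC1(C)C[C@H:2]2[N:7]=[N:4][C@@H:5]1[CH:1]=[N:6]2>>CC1(C)C[CH:2]=[N:6][CH:1]=[CH:5]1.[N:4]#[N:7]`

`C[C@@]1(S(C)(=O)=O)C[C@@H:2]2[N:7]=[N:4][C@H:5]1[CH:1]=[N:6]2>>C[C@@]1(S(C)(=O)=O)C[CH:2]=[N:6][CH:1]=[CH:5]1.[N:4]#[N:7]`

One class holds both reactions shown: taken from left to right as drawn, either one is a retro-Diels-Alder loss of dinitrogen from the bridged adduct of an azine and an alkene or allene.

One of the two methyl groups on the quaternary ring carbon of the methyl member is a methylsulfonyl group, bonded through sulfur, in the methylsulfonyl member; that is the single change between the two reactions. Each left-hand side is one bridged bicyclic molecule. Its bridgehead carbons, C2 and C5, are linked by three bridges of two atoms each: the nitrogens N4 and N7, the carbon C1 with the nitrogen N6, and a methylene with the quaternary carbon. Each right-hand side holds two molecules: dinitrogen and a six-membered ring with one nitrogen in it. C5-N4 breaks and N7-C2 breaks. N4-N7 rises to a triple bond, C5-C1 rises to a double bond, C2-N6 rises to a double bond, and N6-C1 drops to a single bond. The changed group sits on the quaternary carbon, which is bonded directly to C5, so on both sides it stands next to an atom whose bonds change. On the way round the ring to C2, the methylene lies between that carbon and C2.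

The four reaction energies are electronic energies, computed at B3LYP-D3(BJ)/def2-SVP; the structures of reactants and products were optimised once, in the gas phase, and both media use them; which member has the lower, that is the more negative, reaction energy is said only for differences above 1.0 kcal/mol; a reaction energy is, for both members, the difference between the separate, relaxed molecules of the two sides, left-hand side subtracted from right-hand side.

In the gas phase the methyl member shows a reaction energy of -30.6 kcal/mol, the methylsulfonyl member one of -34.3 kcal/mol: the methylsulfonyl member is lower in reaction energy by 3.7 kcal/mol.

The methyl member's reaction energy in a conductor-like polarizable continuum model of acetonitrile amounts to -27.9 kcal/mol, the methylsulfonyl member's to -32.8 kcal/mol: the methylsulfonyl member is lower in reaction energy by 4.9 kcal/mol.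

On paper, the methylsulfonyl member's reaction forwards and the methyl member's backwards add up to an exchange, whose energy is the methylsulfonyl member's reaction energy less the methyl member's.

The step from the gas phase to the conductor-like model of acetonitrile changes the reaction energy of the methyl member by +2.7 kcal/mol and that of the methylsulfonyl member by +1.5 kcal/mol; with its sign, the difference is -3.7 kcal/mol before and -4.9 kcal/mol after the change, 1.2 kcal/mol apart.

From 385 reactions of this class 416 pairs were formed and counted: the median shift of a reaction energy is 2.4 kcal/mol in size, the median change of a difference 0.3 kcal/mol; eight in ten differences change by 0.7 kcal/mol or less; 191 pairs can be ranked in the gas phase, and in the conductor-like model of acetonitrile the ranking is unchanged in 157, reversed in none and lost, as too close, in 34; this pair is one of the pairs counted for the class.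

In the case of one more pair from this class, the difference in the gas phase is kept as the estimate in the conductor-like model of acetonitrile, with 0.7 kcal/mol either way covering eight cases out of ten; in 157 of the 191 ranked pairs the lower member stays the same; one reaction energy alone shifts by 2.4 kcal/mol in the median, at least double the 0.3 kcal/mol of a difference; the counts compare one setting with the other and give no verdict on the continuum model.

Held against that rule, this pair's difference changes by 1.2 kcal/mol, outside the rule's 0.7 kcal/mol; in the gas phase as in the conductor-like model of acetonitrile, the lower reaction energy belongs to the methylsulfonyl member.

How often such an estimate holds was counted on some computed cases of the class; for further cases it may hold less often.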